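Read from left to right, `C[CH2:5][CH3:7].N/[N:2]=[CH:9]/O>>C[CH:5]=[CH2:7].N[NH:2][CH2:9]O` has a methyl group on C5 of propane, an amino group on N2 and a hydroxyl group on C9 of the second reactant. This step is classed by the bonds that change in it: a carbon-hydrogen bond forms, a hydrogen-nitrogen bond forms, two carbon-hydrogen bonds break, a carbon-carbon single bond becomes a double bond and a carbon-nitrogen double bond becomes a single bond; the other members are steps that start from two molecules, taken from a public data set and computed anew, that share this pattern. The class takes in which changing bonds share an atom and leaves out all else in a structure; in size the members go up to 9 non-hydrogen atoms. In propane, C5 is the central methylene carbon, bearing H5 and one further hydrogen, and its neighbour C7 is a terminal methyl carbon, bearing H7 and two further hydrogens. The second reactant is an open chain of four heavy atoms: the amino nitrogen, N2, C9 and the hydroxyl oxygen. As drawn, C9 carries one hydrogen, N2 carries none, and no atom has a formal charge. Propane gives up two hydrogens from adjacent carbons, and the double bond of the second reactant takes them up: C5-H5 and C7-H7 break, while H5-C9 and H7-N2 form. At the saddle point the reacting atoms form a ring of six atoms: C5, H5, C9, N2, H7 and C7. C5-C7 rises to a double bond, giving propene, and C9-N2 drops to a single bond. In the second product, N2 now bears the former H7 and C9 now bears the former H5.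

Electronic energies in the gas phase, barriers from the separated molecules; both levels on geometries from B3LYP-D3(BJ)/def2-SVP. This step's barrier is 58.4 kcal/mol at B3LYP/def2-SVP and 52.7 kcal/mol at B3LYP-D3(BJ)/def2-SVP: it moves by -5.7 kcal/mol. For that change the class's median is -5.8 kcal/mol over 54 steps computed alike; eight of ten lie between -6.6 kcal/mol and -4.8 kcal/mol; this step lies inside that span. The barrier at B3LYP-D3(BJ)/def2-SVP of a next step computed alike is estimated by its barrier at B3LYP/def2-SVP with the class's median added, give or take 1.0 kcal/mol: in the class itself that held for eight of ten or more of the steps. If nothing is added, this step's barrier at B3LYP/def2-SVP is 5.7 kcal/mol off the one at B3LYP-D3(BJ)/def2-SVP; the class's median added gives a sum of 52.6 kcal/mol, 0.1 kcal/mol away: within the allowance. This step is one of the 54 steps counted.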